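Take the bonds that have to be made and broken in `C[C:9](C)=[CH:5][N+](=O)[O-].Fc1cc(F)cc([C:1](=[O:10])[O:2][OH:8])c1>>C[C:9]1(C)[C@@H:5]([N+](=O)[O-])[O:8]1.Fc1cc(F)cc([C:1]([OH:10])=[O:2])c1`: C9-O8, C5-O8 and H8-O10 form, while O8-H8 and O8-O2 break. The step drawn here, read from left to right, is an epoxidation of an alkene by a peracid (the Prilezhaev reaction).

Now read the structures with me. O8 is the end oxygen of the peroxy chain of the acid, and it carries H8. C9 bears the two methyl groups; C5 bears the nitro group and one hydrogen. Where does O8 go? Onto C9 and C5 both. The product thus has a three-membered ring. C9-C5 drops to a single bond. And what becomes of H8? It moves to O10, the carbonyl oxygen of the acid. C1-O10 drops to a single bond, and O2-C1 rises to a double bond.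

Where do the structures come from? The saddle point and the minima on both sides were optimised at B3LYP-D3(BJ)/def2-SVP in the gas phase, and every other level you meet below is a single point on those structures. Two questions are open. How high is the barrier at each level? And how much energy does the whole step release?

For the energies, what follows is electronic energy at B3LYP-D3(BJ)/def2-SVP in the gas phase wherever nothing else is named, with each barrier counted from the separated molecules. Start where the structures were optimised. Here the calculation gives a 14.1 kcal/mol barrier at B3LYP-D3(BJ)/def2-SVP in the gas phase, in electronic energy, above the separated molecules. For the step as a whole you get a reaction energy of -50.6 kcal/mol at B3LYP-D3(BJ)/def2-SVP in the gas phase, in electronic energy, between the separate, relaxed molecules of the two sides.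

Which level comes next? The same functional and basis set, with the dispersion term left off. This single point returns an 18.9 kcal/mol barrier at B3LYP/def2-SVP//B3LYP-D3(BJ)/def2-SVP in the gas phase, in electronic energy, above the separated molecules, and for the whole step a reaction energy of -50.6 kcal/mol at B3LYP/def2-SVP//B3LYP-D3(BJ)/def2-SVP in the gas phase, in electronic energy, between the separate, relaxed molecules of the two sides. Going from B3LYP-D3(BJ)/def2-SVP to B3LYP/def2-SVP//B3LYP-D3(BJ)/def2-SVP, in electronic energy in the gas phase, raises the barrier, counted from the separated molecules, by 4.8 kcal/mol.

Now change the basis set. You read an 18.2 kcal/mol barrier at B3LYP/6-31G(d)//B3LYP-D3(BJ)/def2-SVP in the gas phase, in electronic energy, above the separated molecules, along with a reaction energy of -47.7 kcal/mol at B3LYP/6-31G(d)//B3LYP-D3(BJ)/def2-SVP in the gas phase, in electronic energy, between the separate, relaxed molecules of the two sides. Going from B3LYP-D3(BJ)/def2-SVP to B3LYP/6-31G(d)//B3LYP-D3(BJ)/def2-SVP, in electronic energy in the gas phase, raises the barrier, counted from the separated molecules, by 4.1 kcal/mol.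

Another functional comes next, on the basis set of the optimisation. Its single point yields a 17.4 kcal/mol barrier at PBE0-D3(BJ)/def2-SVP//B3LYP-D3(BJ)/def2-SVP in the gas phase, in electronic energy, above the separated molecules, and for the whole step a reaction energy of -56.1 kcal/mol at PBE0-D3(BJ)/def2-SVP//B3LYP-D3(BJ)/def2-SVP in the gas phase, in electronic energy, between the separate, relaxed molecules of the two sides. Going from B3LYP-D3(BJ)/def2-SVP to PBE0-D3(BJ)/def2-SVP//B3LYP-D3(BJ)/def2-SVP, in electronic energy in the gas phase, raises the barrier, counted from the separated molecules, by 3.3 kcal/mol.

What remains? One level that changes functional and basis set at once. There you find a 25.6 kcal/mol barrier at ωB97X-D/def2-TZVP//B3LYP-D3(BJ)/def2-SVP in the gas phase, in electronic energy, above the separated molecules, with a reaction energy of -53.5 kcal/mol at ωB97X-D/def2-TZVP//B3LYP-D3(BJ)/def2-SVP in the gas phase, in electronic energy, between the separate, relaxed molecules of the two sides. Going from B3LYP-D3(BJ)/def2-SVP to ωB97X-D/def2-TZVP//B3LYP-D3(BJ)/def2-SVP, in electronic energy in the gas phase, raises the barrier, counted from the separated molecules, by 11.5 kcal/mol.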